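The bonds to be made and broken are those of `C/[CH:3]=[CH:6]\N.N[NH:8][CH:5]=O>>C[C@@H:3]([C@@H:6](N)[CH:5]=O)[NH:8]N`: C6-C5 and C3-N8 form, N8-C5 breaks, and C6-C3 drops to a single bond. In this step, as in every member of its class, a carbon-carbon bond forms, a carbon-nitrogen bond forms, a carbon-nitrogen bond breaks and a carbon-carbon double bond becomes a single bond; the members are steps that start from two molecules, all from a public data set and recomputed here. The class takes in which changing bonds share an atom and leaves out all else in a structure; in size the members go up to 10 non-hydrogen atoms.

One reactant is a propene carrying an amino group on its terminal alkene carbon C6; C3 carries the methyl group, each alkene carbon has one hydrogen, and the methyl and amino groups stand cis across the double bond as drawn. The other reactant is formic hydrazide, in which the formyl carbon C5 is bonded to N8, and N8 bears one hydrogen and a terminal amino group. The bond that breaks, N8-C5, is the amide carbon-nitrogen bond of this molecule, and its two ends find different alkene partners: C5 bonds to the amino-bearing C6, and N8 bonds to the methyl-bearing C3. At the saddle point C3, C6, C5 and N8 form a ring of four atoms. The product is an open-chain aldehyde: C6 now bears the amino group, one hydrogen and the formyl group, C3 bears the methyl group, one hydrogen and the hydrazinyl group through N8, and both carbons are stereocentres with the configurations drawn.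

Counted from the separated molecules: electronic energies, gas phase, geometries from B3LYP-D3(BJ)/def2-SVP throughout. This step's barrier reads 59.9 kcal/mol at B3LYP/def2-SVP and 53.4 kcal/mol at B3LYP-D3(BJ)/def2-SVP, a move by -6.5 kcal/mol. For that change the class's median is -7.1 kcal/mol over 217 steps computed alike; eight of ten lie between -9.3 kcal/mol and -5.9 kcal/mol; this step lies inside that span. To estimate the barrier at B3LYP-D3(BJ)/def2-SVP of a next step computed alike, take its barrier at B3LYP/def2-SVP, add the median of the class and keep 2.2 kcal/mol as allowance; eight of ten or more of the counted steps lay inside. With nothing added this step's barriers at B3LYP/def2-SVP and at B3LYP-D3(BJ)/def2-SVP lie 6.5 kcal/mol apart; the sum with the median, 52.8 kcal/mol, is 0.6 kcal/mol off, within the allowance. This step is one of the 217 steps counted.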